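`O=C1CCC[CH:1]=[C:7]1F.FC(F)(F)[C:2](=[O:6])[O:5][OH:4]>>O=C1CCC[C@@H:1]2[C@@:7]1(F)[O:4]2.FC(F)(F)[C:2]([OH:6])=[O:5]`

`O=C1CCC[CH:1]=[C:7]1F.C[C:2](=[O:6])[O:5][OH:4]>>O=C1CCC[C@H:1]2[C@:7]1(F)[O:4]2.C[C:2]([OH:6])=[O:5]`

The two reactions shown share their class: either one, taken from left to right as drawn, is an epoxidation of an alkene by a peracid (the Prilezhaev reaction).

The same ketone stands on the left-hand side of the trifluoromethyl member and of the methyl member: a six-membered carbon ring with a carbonyl group, in which C7 bears fluorine and is bonded to the carbonyl carbon, and C1, bearing one hydrogen, is joined to C7 by a double bond. Beside it stands a peracid, in which C2 is double-bonded to O6 and single-bonded to O5, and the chain runs on through O4 to H4. Each right-hand side holds two molecules. One is an epoxide: C1, C7 and O4 make a three-membered ring fused to the six-membered ring. The other is a carboxylic acid, in which C2 is double-bonded to O5 and O6 carries the former H4. The same bonds change in both members. C1-O4, C7-O4 and H4-O6 are new on the right-hand side; O4-H4 and O4-O5 are gone. C1-C7 drops to a single bond, C2-O6 drops to a single bond, and O5-C2 rises to a double bond. The members differ in one group, the one on C2: the trifluoromethyl group in the trifluoromethyl member, the methyl group in the methyl member. On the left-hand side this group sits on an atom whose bonds change, C2 of the peracid, with O4 further off beyond O5. On the right-hand side it sits on C2 of the acid, in the molecule that holds no epoxide ring.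

Lower means more negative or less positive, and a lower member is named only where the two differ by more than 1.0 kcal/mol; the reaction energies compared are electronic ones, from the single level B3LYP-D3(BJ)/def2-SVP; reactants and products keep their gas-phase structures, and the solvent model is applied to these in a single-point calculation; for both members the reaction energy is taken between the separate, relaxed molecules of the two sides, right-hand side less left-hand side.

Taken in the gas phase, the reaction energy is -52.5 kcal/mol in the trifluoromethyl member's case and -49.0 kcal/mol in the methyl member's: the trifluoromethyl member is lower in reaction energy by 3.5 kcal/mol.

The reaction energies in a conductor-like polarizable continuum model of acetonitrile are -55.3 kcal/mol (the trifluoromethyl member) and -50.4 kcal/mol (the methyl member), so that the trifluoromethyl member lies 4.9 kcal/mol lower.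

The difference, the methyl member's reaction energy less the trifluoromethyl member's, is itself a reaction energy: that of a formal exchange, the methyl member's reaction run forwards and the trifluoromethyl member's run backwards.

Putting the conductor-like model of acetonitrile in place of the gas phase shifts the trifluoromethyl member's reaction energy by -2.8 kcal/mol and the methyl member's by -1.4 kcal/mol; that takes the difference from +3.5 kcal/mol to +4.9 kcal/mol: a change of 1.4 kcal/mol.

Within the class (570 counted pairs from 412 reactions), this change of medium shifts a reaction energy by 2.7 kcal/mol and the difference within a pair by 0.3 kcal/mol, median sizes; in eight pairs out of ten the difference changes by at most 0.8 kcal/mol; for the 314 pairs that can be ranked in the gas phase, the ranking in the conductor-like model of acetonitrile is the same in 288, reversed in none and too close to call in 26; that count includes this pair.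

In the case of one more pair from this class, the difference in the gas phase is kept as the estimate in the conductor-like model of acetonitrile, with 0.8 kcal/mol either way covering eight cases out of ten; the ranking is kept in 288 of 314 ranked pairs; the 0.3 kcal/mol of a difference compares with 2.7 kcal/mol for a reaction energy on its own: at least double; what is measured is the change of medium, not the error of the continuum model.

In this pair the difference changes by 1.4 kcal/mol, outside the rule's 0.8 kcal/mol; the trifluoromethyl member stays the lower member, in the gas phase and in the conductor-like model of acetonitrile.

How often such an estimate holds was counted on some computed cases of the class; for further cases it may hold less often.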